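In `Cl[Si:9]Cl.COc1ccccc1[SiH3:5]>>COc1ccccc1[SiH2:5][SiH:9](Cl)Cl`, two bonds have to be made, Si9-Si5 and Si9-H5, and one has to be broken, Si5-H5. In the drawn reactant, Si9 carries two chlorine atoms and no hydrogen. Si5 carries three hydrogens, one of them H5, and a benzene ring whose neighbouring ring carbon bears a methoxy group. In the product, Si5 keeps the ring and two hydrogens, and Si9 holds Si5, the former H5 and both chlorine atoms. As drawn, from left to right, this step is an insertion of a silylene into the Si-H bond of a hydrosilane.

How high is the barrier of this step, which kind of energy is being quoted, and from which starting point is it counted? How far does each choice move the number? For a start, energies are given in electronic energy at ωB97M-V/def2-TZVP//B3LYP-D3(BJ)/def2-SVP in the gas phase and a barrier is counted from the separated molecules, unless something else is named. On that footing the calculation gives a 15.5 kcal/mol barrier above the separated molecules, in electronic energy at ωB97M-V/def2-TZVP//B3LYP-D3(BJ)/def2-SVP in the gas phase.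

Bare electronic energy is the base of a ladder, and each rung brings in one further term. The first rung is a 15.9 kcal/mol barrier above the separated molecules, in electronic energy with zero-point energy at ωB97M-V/def2-TZVP//B3LYP-D3(BJ)/def2-SVP in the gas phase. The second rung is a 15.6 kcal/mol barrier above the separated molecules, in enthalpy at ωB97M-V/def2-TZVP//B3LYP-D3(BJ)/def2-SVP in the gas phase. The third rung is a 27.7 kcal/mol barrier above the separated molecules, in free energy (harmonic, 1 atm) at ωB97M-V/def2-TZVP//B3LYP-D3(BJ)/def2-SVP in the gas phase. The treatment of low modes after Grimme gives each vibration an entropy between that of a harmonic oscillator and that of a free rotor, closer to the rotor the softer the vibration, while zero-point energy and enthalpy stay harmonic. This treatment brings a 29.1 kcal/mol barrier above the separated molecules, in free energy (low modes after Grimme, 1 atm) at ωB97M-V/def2-TZVP//B3LYP-D3(BJ)/def2-SVP in the gas phase. The standard state is the remaining choice. With it changed, the harmonic treatment comes to a 25.8 kcal/mol barrier above the separated molecules, in free energy (harmonic, 1 M) at ωB97M-V/def2-TZVP//B3LYP-D3(BJ)/def2-SVP in the gas phase. The treatment after Grimme comes to a 27.2 kcal/mol barrier above the separated molecules, in free energy (low modes after Grimme, 1 M) at ωB97M-V/def2-TZVP//B3LYP-D3(BJ)/def2-SVP in the gas phase.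

All of these share one zero, the separated molecules. The two partners also form a complex, and that complex serves as a second zero. Counted from it, the calculation arrives at a 24.6 kcal/mol barrier above the complex of the two partners, in electronic energy at ωB97M-V/def2-TZVP//B3LYP-D3(BJ)/def2-SVP in the gas phase. A free-energy count from the same complex comes to a 25.1 kcal/mol barrier above the complex of the two partners, in free energy (harmonic, 1 M) at ωB97M-V/def2-TZVP//B3LYP-D3(BJ)/def2-SVP in the gas phase. How far apart do the two zeros lie? Counted from the complex of the two partners the barrier in electronic energy at B3LYP-D3(BJ)/def2-SVP in the gas phase is 13.4 kcal/mol higher than counted from the separated molecules. The depth of the complex is no sharp number here: in a double-zeta basis close partners borrow each other's basis functions, and that lowers both the complex and the transition state by a few kcal/mol against the separated molecules.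

Where does the step lead? The step has a reaction energy of -26.0 kcal/mol between the minima at the two ends of the path, in electronic energy at ωB97M-V/def2-TZVP//B3LYP-D3(BJ)/def2-SVP in the gas phase. The path also shows a reaction energy of -24.3 kcal/mol between the minima at the two ends of the path, in electronic energy at B3LYP-D3(BJ)/def2-SVP in the gas phase.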